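A: Look at what sits on the reacting atoms in `COc1ccc(-c2ccc[c:5]([C:4](=O)[N:1]=[N+:2]=[N-:9])c2)cc1>>COc1ccc(-c2ccc[c:5]([N:1]=[C:4]=O)c2)cc1.[N:2]#[N:9]`. C4 is a carbonyl carbon: it carries the oxygen, the azide chain through N1, and the aromatic ring through C5.

B: And around C5?

A: C5 is a ring carbon, and both ring positions next to it carry hydrogen. The same ring bears a para-methoxyphenyl group, meta to C5.

B: What must change?

A: C5-C4 breaks and C5-N1 forms, so the ring passes from carbon to nitrogen. N1-N2 breaks, and N2 and N9 leave as `N#N`. C4-N1 rises to a double bond, and the isocyanate `COc1ccc(-c2cccc(N=C=O)c2)cc1` remains.

A: As drawn, from left to right, this step is a Curtius rearrangement.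

B: Where do the structures of the path come from?

A: The saddle point and the minima on both sides were optimised at B3LYP-D3(BJ)/def2-SVP, in gas phase. Every other level here is a single point on those geometries.

B: Then two questions stay open. How high does the saddle point stand at the level that found it, and what do the other levels give for it?

A: Unless something else is named, an energy here is an electronic energy at B3LYP-D3(BJ)/def2-SVP in the gas phase, and a barrier is counted from the reactant at its lowest located minimum. The calculation gives a barrier of 40.9 kcal/mol in electronic energy above the reactant at its lowest located minimum at B3LYP-D3(BJ)/def2-SVP in the gas phase.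

B: What does B3LYP/6-31G(d) give for this saddle point?

A: On the same geometries, the answer is a barrier of 35.3 kcal/mol in electronic energy above the reactant at its lowest located minimum at B3LYP/6-31G(d)//B3LYP-D3(BJ)/def2-SVP in the gas phase.

B: And PBE0-D3(BJ)/def2-TZVP, with another functional and another basis set?

A: On those geometries again, the calculation returns a barrier of 39.1 kcal/mol in electronic energy above the reactant at its lowest located minimum at PBE0-D3(BJ)/def2-TZVP//B3LYP-D3(BJ)/def2-SVP in the gas phase.

B: Now the energy of the whole step, from the azide to the two products.

A: Computed for the geometry's own level, the step has a -43.8 kcal/mol reaction energy in electronic energy between the separate, relaxed molecules of the two sides at B3LYP-D3(BJ)/def2-SVP in the gas phase. The first of the other levels yields a -47.1 kcal/mol reaction energy in electronic energy between the separate, relaxed molecules of the two sides at B3LYP/6-31G(d)//B3LYP-D3(BJ)/def2-SVP in the gas phase.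

B: And the second?

A: There the calculation reports a -43.7 kcal/mol reaction energy in electronic energy between the separate, relaxed molecules of the two sides at PBE0-D3(BJ)/def2-TZVP//B3LYP-D3(BJ)/def2-SVP in the gas phase.

B: Last, set each barrier against the geometry's own level, in the same order of levels.

A: Set against B3LYP-D3(BJ)/def2-SVP, B3LYP/6-31G(d)//B3LYP-D3(BJ)/def2-SVP lowers the barrier, counted from the reactant at its lowest located minimum, by 5.6 kcal/mol, both in electronic energy in the gas phase.

B: And the other level?

A: Set against B3LYP-D3(BJ)/def2-SVP, PBE0-D3(BJ)/def2-TZVP//B3LYP-D3(BJ)/def2-SVP lowers the barrier, counted from the reactant at its lowest located minimum, by 1.8 kcal/mol, both in electronic energy in the gas phase. Outside that comparison, ωB97M-V/def2-TZVP, which benchmarks usually find more accurate, gives this step a barrier of 31.7 kcal/mol and a reaction energy of -53.0 kcal/mol on the same geometries.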